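The forecaster could see only the two drawn reactants, the drawn product and the list of bonds that change; no energy, no length and no bond order of the calculation was at hand. The reaction is `[O:8]=[CH2:2].C=[N:9][CH3:1]>>C=[N:9][CH2:2][O:8][CH3:1]`, and partner A is `[CH2:2]=[O:8]`, which bears C2 and O8, and partner B is `C=[N:9][CH3:1]`, which bears C1 and N9. Read off the structures, C2-N9 forms and C1-O8 forms, while C1-N9 breaks; the methyl group on nitrogen ends up on oxygen, and the methylene carbon of the carbonyl group ends up on nitrogen. The reacting atoms C2, O8, C1 and N9 make up a ring of four atoms at the transition state.

The forecaster pictured a transfer of the methyl group from nitrogen to oxygen within this ring. It reasoned that a migrating saturated carbon would want its leaving and incoming atoms roughly in line, and that the ring would force an acute angle on it. The forecaster judged that neither heteroatom would be especially reactive without activation in this medium. It reasoned further that the hydrogen substituents would do nothing to stabilise the charge separation expected at the saddle point. From these points the forecaster concluded that the barrier would lie above what a thermal reaction would tolerate. For the geometry, the forecaster expected the methyl carbon to sit between nitrogen and oxygen with its forming bond to oxygen stretched beyond a normal single bond. The forecaster thought that the attack of nitrogen on the carbonyl carbon would be the easier motion, so the new bond there should be the more advanced one, yet it was still expected to be clearly stretched. The forecaster argued that all three bond changes would be partially complete at the saddle point, so the transition state should lie in the middle of the path.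

The geometry comes before the energy. At the optimised saddle point the vibrational analysis shows a single imaginary frequency of 607i cm-1. The new bond from nitrogen to the carbonyl carbon appears as C2-N9 measuring 1.48 Å at the transition state, to be set beside C2-N9 measuring 1.45 Å at the product end of the path. The blind forecast of 1.85 Å for C2-N9 at the transition state was 0.37 Å too long. The methyl carbon is then located by its two contacts. Toward oxygen the structure has C1-O8 measuring 2.08 Å, against C1-O8 measuring 1.41 Å at the product end of the path. On this length, the blind forecast of 2.05 Å for C1-O8 at the transition state was 0.03 Å too short, which counts as a hit. Toward nitrogen the structure has C1-N9 measuring 2.02 Å, with C1-N9 measuring 1.44 Å at the reactant end of the path for reference.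

How high does this saddle point lie? For all energies that come now, the level is ωB97M-V/def2-TZVP//B3LYP-D3(BJ)/def2-SVP in the gas phase and the energies are given in electronic energy, unless something else is named; a barrier is counted from the separated molecules. A split of the climb into the cost of deforming each molecule and the return from their contact is available at the level of the geometry: the 29.2 kcal/mol of electronic energy to distort partner A, the 70.6 kcal/mol of electronic energy to distort partner B and the electronic interaction energy of -40.6 kcal/mol between them add up to the barrier of 59.2 kcal/mol in electronic energy above the separated molecules at B3LYP-D3(BJ)/def2-SVP in the gas phase. With the energies refined on the same geometry, the calculation arrives at a barrier of 62.9 kcal/mol in electronic energy above the separated molecules at ωB97M-V/def2-TZVP//B3LYP-D3(BJ)/def2-SVP in the gas phase. As to the height, the blind forecast of 55.0 kcal/mol for the barrier in electronic energy above the separated molecules at ωB97M-V/def2-TZVP//B3LYP-D3(BJ)/def2-SVP in the gas phase was 7.9 kcal/mol too low.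

There remains the place of the saddle point along the path, which is read from bond orders; the bond orders are of Wiberg's kind, in the IAO basis and the charges are IAO charges, at B3LYP-D3(BJ)/def2-SVP. For the bond from nitrogen to the carbonyl carbon, C2-N9 stands at 91% of its change in bond order at the transition state. For the two bonds of the methyl carbon, C1-O8 stands at 43% of its change in bond order, and C1-N9 stands at 55% of its change in bond order. Over the whole set, the three forming and breaking bonds have made 63% of their change in bond order on average. The blind forecast that the transition state would be central does not hold: this is a late transition state.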